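The bonds to make and break can all be read from `C[N-:3][N+:1]#[C:6]C(F)(F)F.O=C[CH:9]=[CH2:7]>>C[N:3]1[N:1]=[C:6](C(F)(F)F)[CH2:7][C@@H:9]1C=O`. The step drawn here, read from left to right, is a 1,3-dipolar cycloaddition of a nitrile imine to an alkene. Two bonds have to be made, C6-C7 and N3-C9. No bond is cut outright: C6-N1 drops to a double bond from the triple bond drawn, and C7-C9 drops to a single bond.

Take the partners in turn. `C[N-:3][N+:1]#[C:6]C(F)(F)F` is a chain of three reacting atoms, C6, N1 and N3, with a group at each end. N3 carries the methyl group and the formal negative charge. N1, in the middle, carries the formal positive charge and has no substituent of its own. C6 carries the trifluoromethyl group and is triply bonded to N1. The other partner, `[CH2:7]=[CH:9]C=O`, is acrolein: C7 is the bare methylene end of the carbon-carbon double bond, and C9 is the carbon that carries the aldehyde group and one hydrogen.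

The labels fix the pairing. C6, the carbon with the trifluoromethyl group, goes to the methylene end C7, and N3, the nitrogen with the methyl group, goes to C9, the carbon with the aldehyde group. At the saddle point the reacting atoms N3, N1, C6, C7 and C9 form a ring of five atoms, and the aldehyde's carbonyl group there is s-trans to the reacting double bond C7-C9.

In `C[N:3]1[N:1]=[C:6](C(F)(F)F)[CH2:7][C@@H:9]1C=O` the two new bonds close a ring of five atoms, the formal charges are gone, and C9 is a stereocentre bearing the aldehyde group and one hydrogen.

Gas phase, electronic energies, barriers from the complex of the two partners; the geometries come from B3LYP-D3(BJ)/def2-SVP. At B3LYP-D3(BJ)/def2-SVP the saddle point lies 2.8 kcal/mol below the separated molecules and above the complex to which they first bind, 7.1 kcal/mol below them: the barriers here count from that complex. One caution: in a basis of this size each partner borrows the other's basis functions once the two are close, which lowers the complex and the transition state by a few kcal/mol against the separated molecules (basis-set superposition). This step's barrier is 4.3 kcal/mol at B3LYP-D3(BJ)/def2-SVP and 7.5 kcal/mol at ωB97M-V/def2-TZVP: it moves by +3.2 kcal/mol. Its class, 285 steps computed alike, has a median of +1.8 kcal/mol for that change, with eight of ten from +0.5 kcal/mol to +3.1 kcal/mol: this step lies over the upper end of that span. What to allow for on a next step of this class computed alike: 1.3 kcal/mol around the barrier at B3LYP-D3(BJ)/def2-SVP with the class's median added, as in eight of ten or more of these steps. This step's own sum, 6.1 kcal/mol, misses its barrier at ωB97M-V/def2-TZVP by 1.4 kcal/mol: more than the allowance; taken as it is, the barrier at B3LYP-D3(BJ)/def2-SVP misses that at ωB97M-V/def2-TZVP by 3.2 kcal/mol; this step is one of the 285 steps counted.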